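`O=[C:4]=[CH:8]F.COC(=O)OC[CH:3]=[O:2]>>COC(=O)OC[C@@H:3]1[C@H:8](F)[C:4](=O)[O:2]1`

`O=[C:4]=[CH:8]C(F)(F)F.COC(=O)OC[CH:3]=[O:2]>>COC(=O)OC[C@@H:3]1[C@H:8](C(F)(F)F)[C:4](=O)[O:2]1`

Each of the two reactions drawn here, read from left to right, is a [2+2] cycloaddition of a ketene with a carbonyl compound to a beta-lactone.

One group is swapped between the two drawings: the fluoro member has a fluorine atom on C8, and the trifluoromethyl member has a trifluoromethyl group there, bonded through its carbon. Everything else in the two schemes is identical. C8 is the end carbon of the ketene, bearing one hydrogen and the varied group, and it is double-bonded to C4, the central ketene carbon, which also holds a terminal oxygen. The partner in both reactions is one aldehyde: C3 is its carbonyl carbon, O2 its carbonyl oxygen, and C3 is joined to a methylene that links to a methyl carbonate. Two bonds form, C8-C3 and C4-O2. C8-C4 drops to a single bond, and C3-O2 drops to a single bond. The varied group sits directly on an atom that takes a new bond, and it stays attached to C8 from reactant to product. The products are beta-lactones: C3, C8, C4 and O2 make a four-membered ring, with C4 as the lactone carbonyl carbon keeping its outer oxygen. In the ring, C3 holds a hydrogen and the methylene with the carbonate, and C8 holds a hydrogen and the fluorine atom or the trifluoromethyl group. The carbonate stays as drawn on both sides of the arrow, and C3 and C8 are drawn as stereocentres in the products.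

No structure is optimised anew in the solvent model: the geometries are the gas-phase ones; electronic energy and the level B3LYP-D3(BJ)/def2-SVP hold for every barrier here; a gap is called only where it is larger than 1.0 kcal/mol; for either member a barrier is the height above the separated molecules. In the gas phase, the fluoro member has a barrier of 9.7 kcal/mol and the trifluoromethyl member one of 20.2 kcal/mol; between the two lies a gap of 10.5 kcal/mol, the fluoro member being the lower. In a conductor-like polarizable continuum model of toluene one finds a barrier of 10.6 kcal/mol for the fluoro member and of 21.3 kcal/mol for the trifluoromethyl member: the fluoro member has the lower one, by 10.7 kcal/mol. The fluoro member's barrier moves by +0.9 kcal/mol from the gas phase to the conductor-like model of toluene, the trifluoromethyl member's by +1.1 kcal/mol; the gap, the trifluoromethyl member's barrier less the fluoro member's, goes from +10.5 kcal/mol to +10.7 kcal/mol: a move of 0.2 kcal/mol. Over 458 counted pairs, made of 356 reactions of this class, the sizes of the moves have these medians: 0.5 kcal/mol for a barrier, 0.3 kcal/mol for a gap; for eight of ten gaps the move is 0.7 kcal/mol or less; among the 335 pairs with a called gap in the gas phase the order is the same in the conductor-like model of toluene for 318, the other way round for none and too close to call for 17; this pair is among those counted. When a further pair of the class is taken up, the gap in the gas phase carries over to the conductor-like model of toluene as it is, within 0.7 kcal/mol in eight cases of ten; a single barrier moves further, though by less than twice as much: 0.5 kcal/mol in the median against 0.3 kcal/mol; these numbers leave aside how near the continuum model comes to the truth. With 0.2 kcal/mol, the move of this pair's gap lies within the 0.7 kcal/mol that eight of ten keep; the order of the two holds, with the fluoro member the lower in the gas phase as in the conductor-like model of toluene.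

How often such an estimate holds was counted on some computed cases of the class; for further cases it may hold less often.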